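How high is the barrier to turning this molecule about its central bond? Start with the drawing. `[CH:6](=[CH:2]\C(c1c(cc(cc1OC)OC)OC)=O)/[c:9]1[cH:5]cc[cH:4][c:7]1-[c:8]1[cH:3]ccc2ccc[cH:10][c:1]12` You see a benzene ring joined through C7-C8 to a naphthalene unit. Follow the labels round: C7 lies between C4 and C9 in the benzene ring, and C8 lies between C1 and C3 in the naphthalene unit. Now read the chain outward from C9: C6 is double-bonded to C2, and C2 leads on to a ketone whose far aryl ring bears methoxy groups. A neural network potential named OrbMol v2 provided both geometries and energies. What sits around the bond that turns? Around C7-C8, C4 bears a hydrogen, C9 bears an alkene or imine carbon, C3 bears a hydrogen and C1 belongs to a fused ring. No bond forms or breaks: this is a biaryl-type turn through the plane. Which atoms meet on the way? Going through the plane brings C9 past C3 and C4 past C1. The drawing leaves you two questions: how tight do those edges get, and does the chain stay still? The potential imitates ωB97M-V with def2-TZVPD. Take the shape first, with the angles at the three points. The twist of one ring against the other moves from about 80° through 8° at the top of the barrier to about 65°. At the top of the barrier the dihedral angle C9-C7-C8-C1 comes to 168°. At the top of the barrier the angle C7-C8-C3 comes to 119°; it is 120° in the starting form and 119° in the final form. And what does the turning bond do? C7-C8 runs from 1.49 Å through 1.51 Å at the top of the barrier to 1.49 Å. How tight are the edges, then? On the edge where C9 faces C3, the closest contact at the top of the barrier is H6···H3 at 2.06 Å. On the edge where C4 faces C1, the closest contact at the top of the barrier is H4···H10 at 1.68 Å. And the chain? The group joined through C6-C9 turns as well. The zero is the first minimum, with gas-phase electronic energy. Now you have your answer: the path runs over a saddle point 22.5 kcal/mol above the start. The barrier is that of one starting conformer. The end lies 1.2 kcal/mol above the start, and from that you read off a return barrier of 21.3 kcal/mol. Only this passage was computed, not the one that brings C9 past C1.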